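`CC[N+:3](=[CH2:2])[O-:5].CCC(=O)[C:7](C)=[CH2:6]`

How high is the barrier of this step, and how far does the number differ from level to level?

The ring in which the bonds change has five atoms at the saddle point, C2, N3, O5, C7 and C6, and the reaction is `CC[N+:3](=[CH2:2])[O-:5].CCC(=O)[C:7](C)=[CH2:6]>>CCC(=O)[C@@:7]1(C)[O:5][N:3](CC)[CH2:2][CH2:6]1`. As drawn, from left to right, this step is a 1,3-dipolar cycloaddition of a nitrone to an alkene. On one side the methylene carbon C2 is doubly bonded to N3, which carries the ethyl group and O5. On the other side the methylene carbon C6 is doubly bonded to C7, which carries a methyl group and the propanoyl group. Two bonds form, C2-C6 and O5-C7. In the same step C2-N3 drops to a single bond and C6-C7 drops to a single bond. The saddle point is exo, with the propanoyl carbonyl group s-cis to the reacting C6-C7 double bond.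

The saddle point and the minima on both sides were optimised at B3LYP-D3(BJ)/def2-SVP, and every other level is a single point on those geometries. What does the geometry's own level give? Unless something else is named, barriers are counted from the separated molecules and given in electronic energy, in the gas phase, at B3LYP-D3(BJ)/def2-SVP. The step has a 2.6 kcal/mol barrier in electronic energy above the separated molecules at B3LYP-D3(BJ)/def2-SVP in the gas phase. Its two sides are separated by a reaction energy of -33.7 kcal/mol in electronic energy between the separate, relaxed molecules of the two sides at B3LYP-D3(BJ)/def2-SVP in the gas phase.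

Which numbers belong to B3LYP-D3(BJ)/def2-TZVP, where only the basis set differs? This single point yields an 8.5 kcal/mol barrier in electronic energy above the separated molecules at B3LYP-D3(BJ)/def2-TZVP//B3LYP-D3(BJ)/def2-SVP in the gas phase. For the two sides it yields a reaction energy of -26.2 kcal/mol in electronic energy between the separate, relaxed molecules of the two sides at B3LYP-D3(BJ)/def2-TZVP//B3LYP-D3(BJ)/def2-SVP in the gas phase. Set against B3LYP-D3(BJ)/def2-SVP, B3LYP-D3(BJ)/def2-TZVP//B3LYP-D3(BJ)/def2-SVP raises the barrier, counted from the separated molecules, by 5.9 kcal/mol; both barriers are in electronic energy in the gas phase.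

Two further levels share a functional and differ in basis set. What do they give? The first of them assigns the step an 8.2 kcal/mol barrier in electronic energy above the separated molecules at ωB97X-D/6-311+G(d,p)//B3LYP-D3(BJ)/def2-SVP in the gas phase, along with a reaction energy of -36.0 kcal/mol in electronic energy between the separate, relaxed molecules of the two sides at ωB97X-D/6-311+G(d,p)//B3LYP-D3(BJ)/def2-SVP in the gas phase. Set against B3LYP-D3(BJ)/def2-SVP, ωB97X-D/6-311+G(d,p)//B3LYP-D3(BJ)/def2-SVP raises the barrier, counted from the separated molecules, by 5.6 kcal/mol; both barriers are in electronic energy in the gas phase. The second assigns it a 10.3 kcal/mol barrier in electronic energy above the separated molecules at ωB97X-D/def2-TZVP//B3LYP-D3(BJ)/def2-SVP in the gas phase, along with a reaction energy of -34.1 kcal/mol in electronic energy between the separate, relaxed molecules of the two sides at ωB97X-D/def2-TZVP//B3LYP-D3(BJ)/def2-SVP in the gas phase. Set against B3LYP-D3(BJ)/def2-SVP, ωB97X-D/def2-TZVP//B3LYP-D3(BJ)/def2-SVP raises the barrier, counted from the separated molecules, by 7.7 kcal/mol; both barriers are in electronic energy in the gas phase.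

The next functional comes with its own basis set, at M06-2X/6-311+G(d,p). Here the step has a 7.7 kcal/mol barrier in electronic energy above the separated molecules at M06-2X/6-311+G(d,p)//B3LYP-D3(BJ)/def2-SVP in the gas phase. Its two sides are separated by a reaction energy of -38.3 kcal/mol in electronic energy between the separate, relaxed molecules of the two sides at M06-2X/6-311+G(d,p)//B3LYP-D3(BJ)/def2-SVP in the gas phase. Set against B3LYP-D3(BJ)/def2-SVP, M06-2X/6-311+G(d,p)//B3LYP-D3(BJ)/def2-SVP raises the barrier, counted from the separated molecules, by 5.1 kcal/mol; both barriers are in electronic energy in the gas phase.

The remaining level, PBE0-D3(BJ)/def2-SVP, has the basis set of the geometry's own level but another functional. What does it give for the two sides, and where does it place the saddle point? The two sides are separated by a reaction energy of -41.2 kcal/mol in electronic energy between the separate, relaxed molecules of the two sides at PBE0-D3(BJ)/def2-SVP//B3LYP-D3(BJ)/def2-SVP in the gas phase. Set against B3LYP-D3(BJ)/def2-SVP, PBE0-D3(BJ)/def2-SVP//B3LYP-D3(BJ)/def2-SVP lowers the barrier, counted from the separated molecules, by 1.6 kcal/mol; both barriers are in electronic energy in the gas phase. The step has a 1.0 kcal/mol barrier in electronic energy above the separated molecules at PBE0-D3(BJ)/def2-SVP//B3LYP-D3(BJ)/def2-SVP in the gas phase, and from the complex it has a 9.4 kcal/mol barrier in electronic energy above the complex of the two partners at PBE0-D3(BJ)/def2-SVP//B3LYP-D3(BJ)/def2-SVP in the gas phase. The depth of the complex is no sharp number here: in a double-zeta basis close partners borrow each other's basis functions, and that lowers both the complex and the transition state by a few kcal/mol against the separated molecules.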